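The one bond to break in `C[C:6]1=[CH:2][C@H:9](Br)[O:3]1>>C[C:6](/[CH:2]=[CH:9]/Br)=[O:3]` is O3-C9, and no pair of atoms gets a bond it lacked. As drawn, from left to right, this step is a four-electron ring opening of a 2H-oxete. The reactant `C[C:6]1=[CH:2][C@H:9](Br)[O:3]1` is a four-membered ring of one oxygen and three carbons, with one carbon-carbon double bond in it. The product `C[C:6](=[O:3])/[CH:2]=[CH:9]/Br` is an open chain: a methyl ketone whose carbonyl carbon carries a bromoalkene. O3-C6 rises to a double bond, the carbonyl of the product. C2-C9 rises to a double bond as well, and C6-C2, the ring's double bond, drops to a single bond. A methyl group sits on C6. Bromine sits on C9, which is a drawn stereocentre in the reactant and an alkene carbon in the product. The product's drawing puts the bromine trans to C6 across C2-C9. Energies, geometries and harmonic frequencies alike come from B3LYP-D3(BJ)/def2-SVP, gas phase; the class is one in which one molecule becomes another; both reaction energies are differences between the reactant and the product, each at its lowest located minimum, product side less reactant side. This step's reaction energy is -27.3 kcal/mol in electronic energy and -27.8 kcal/mol with zero-point energy: a correction of -0.5 kcal/mol. Zero-point energy is what vibrations hold even at absolute zero; as many molecules leave as entered, and what changes is how stiff the vibrations are. Leaving the class aside and counting all 14,077 computed steps in which one molecule becomes another, none larger than 26 non-hydrogen atoms, around a median of 0.0 kcal/mol, four in five of the corrections lie from -0.9 kcal/mol to +1.8 kcal/mol; without a class to go by, the estimate is the electronic reaction energy itself, give or take 1.8 kcal/mol. Set apart as this class, 319 counted steps show a median correction of -0.5 kcal/mol, with -0.9 kcal/mol to -0.2 kcal/mol for four in five; the step told here stands inside that range. The reaction energy with zero-point energy of a further step of this class is estimated by its electronic reaction energy less 0.5 kcal/mol, the margin being 0.4 kcal/mol, that range's farthest reach from its median; what the margin covers is the correction's spread, not the error of a reaction energy. Worked on this step, the rule by the count of molecules keeps -27.3 kcal/mol; computed: -27.8 kcal/mol; 0.5 kcal/mol apart, inside the count's margin of 1.8 kcal/mol. The class's rule on this step: -27.3 kcal/mol less 0.5 kcal/mol gives -27.8 kcal/mol, which is the computed value to the tenth; on this step the class's rule is the closer of the two.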